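`O=c1o[cH:7][cH:1][cH:9][cH:3]1.CS(=O)(=O)/[CH:2]=[CH:6]/C>>CS(=O)(=O)[C@H:2]1[C@@H:3]2C(=O)O[C@@H:7]([CH:1]=[CH:9]2)[C@@H:6]1C`

`O=c1o[cH:7][cH:1][cH:9][cH:3]1.C/[CH:6]=[CH:2]/C(F)(F)F>>C[C@@H:6]1[C@@H:7]2OC(=O)[C@@H:3]([CH:9]=[CH:1]2)[C@H:2]1C(F)(F)F`

As drawn, from left to right, either reaction is a Diels-Alder reaction of a 2-pyrone with an alkene.

What stays the same in both reactions is the diene and the set of bonds that change. The methylsulfonyl member and the trifluoromethyl member both start from one pyrone, a six-membered ring of five carbons and one oxygen, with a carbonyl group on the carbon next to that oxygen. C7 is the ring carbon bonded to the ring oxygen, and C3 is bonded to the carbonyl carbon. The partner in each is an open-chain alkene, C2-C6, with a methyl group on C6. Two bonds form in both reactions: C3-C2 and C7-C6. No bond breaks. C3-C9, C1-C7 and C2-C6 each drops to a single bond, and C9-C1 rises to a double bond. The one group that is changed sits directly on C2, an atom of a new bond: a methylsulfonyl group in the methylsulfonyl member, a trifluoromethyl group in the trifluoromethyl member. Each product is a bridged lactone. Its six-membered carbon ring runs C3, C9, C1, C7, C6, C2, and the ester link of carbonyl carbon and ring oxygen spans C3 and C7.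

The level B3LYP-D3(BJ)/def2-SVP and the gas phase apply to every barrier here; a gap is called only where it is larger than 1.0 kcal/mol; both kinds of energy rest on the geometries computed at B3LYP-D3(BJ)/def2-SVP, and the harmonic frequencies are computed there too; either member's barrier starts from the separated molecules; the free energies are for 298.15 K, each molecule taken as an ideal gas at 1 atm; the free energy, unlike the electronic energy, counts that two separate molecules give up free motion to reach one saddle point.

The methylsulfonyl member's barrier stands at 11.5 kcal/mol and the trifluoromethyl member's at 16.7 kcal/mol in electronic energy; the gap is 5.2 kcal/mol, and the lower barrier is the methylsulfonyl member's.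

The barriers in free energy are 27.2 kcal/mol for the methylsulfonyl member and 32.1 kcal/mol for the trifluoromethyl member, a gap of 4.9 kcal/mol with the methylsulfonyl member as the lower.

The barriers move by +15.7 kcal/mol for the methylsulfonyl member and by +15.4 kcal/mol for the trifluoromethyl member between electronic energy and free energy; the trifluoromethyl member's barrier less the methylsulfonyl member's makes a gap of +5.2 kcal/mol before the change and of +4.9 kcal/mol after, a move of 0.3 kcal/mol.

Over 183 counted pairs, made of 132 reactions of this class, the median size of a barrier's move is 15.0 kcal/mol, that of a gap's move 0.4 kcal/mol; 0.7 kcal/mol or less is the move of eight gaps in ten; the order that is called in electronic energy, in 132 pairs, stands in free energy in 119, is turned round in 1 and is too close to call in 12; the count takes in this pair too.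

When a further pair of the class is taken up, the gap in electronic energy stands for the gap in free energy, give or take 0.7 kcal/mol in eight cases of ten; a barrier by itself moves by 15.0 kcal/mol in the median, at least twice as far as a gap (0.4 kcal/mol); these numbers are on the change of the kind of energy alone, not on how true the harmonic treatment is.

For this pair the gap's move is 0.3 kcal/mol: within the 0.7 kcal/mol that covers eight cases of ten; the pair's order holds: the methylsulfonyl member has the lower barrier in electronic energy and in free energy.

How often such an estimate holds was counted on some computed cases of the class; for further cases it may hold less often.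

With the geometries unchanged, a better level, ωB97M-V/def2-TZVP, gives electronic barriers of 18.8 kcal/mol for the methylsulfonyl member and 21.7 kcal/mol for the trifluoromethyl member.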